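`O=[C:7]=[CH:1]F.CC(C)(C)C[CH:6]=[O:4]>>CC(C)(C)C[C@H:6]1[C@H:1](F)[C:7](=O)[O:4]1`

`C[CH:1]=[C:7]=O.CC(C)(C)C[CH:6]=[O:4]>>CC(C)(C)C[C@H:6]1[C@H:1](C)[C:7](=O)[O:4]1`

Each of the two reactions drawn here, read from left to right, is a [2+2] cycloaddition of a ketene with a carbonyl compound to a beta-lactone.

Both reactions start from the same aldehyde, whose carbonyl carbon C6 is double-bonded to O4 and carries a methylene group capped by a tert-butyl group. The partner in each is a ketene, with C7 as its central carbon, double-bonded to its own oxygen and to C1. In the fluoro member the ketene is fluoroketene, and C1 carries one hydrogen and a fluorine. In the methyl member the ketene is methylketene, and C1 carries one hydrogen and a methyl group. That group on C1 is the one change between the two, and it sits directly on an atom that gains a bond. Two bonds form in each reaction: C1-C6 joins the end carbon of the ketene to the aldehyde carbon, and C7-O4 joins the central carbon of the ketene to the aldehyde oxygen. The C1-C7 double bond drops to a single bond, and the C6-O4 double bond drops to a single bond. As drawn, no bond breaks outright. Each product is a lactone whose four-membered ring holds three carbons and one oxygen. In that ring, C7 bears the carbonyl oxygen and C6 bears the tert-butyl chain.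

The zero of both barriers is the separated molecules; each structure is the one optimised at B3LYP-D3(BJ)/def2-SVP, whatever the level of its energy; every barrier below is an electronic energy in the gas phase; at 1.0 kcal/mol or less a gap counts as too close to call.

The barriers at B3LYP-D3(BJ)/def2-SVP are 6.3 kcal/mol for the fluoro member and 17.3 kcal/mol for the methyl member, a gap of 11.0 kcal/mol with the fluoro member as the lower.

The fluoro member comes to a barrier of 10.5 kcal/mol at ωB97M-V/def2-TZVP, the methyl member to one of 22.1 kcal/mol: the two lie 11.6 kcal/mol apart, and the fluoro member has the lower barrier.

Between B3LYP-D3(BJ)/def2-SVP and ωB97M-V/def2-TZVP the two barriers move by +4.2 kcal/mol (the fluoro member) and +4.8 kcal/mol (the methyl member): the gap (the methyl member's barrier less the fluoro member's) goes from +11.0 kcal/mol to +11.6 kcal/mol and so moves by 0.6 kcal/mol.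

With 461 pairs of 357 reactions of this class counted, by size, the median move is 4.7 kcal/mol for a barrier and 0.7 kcal/mol for a gap, and eight gaps of ten move by 1.5 kcal/mol or less; of the 338 pairs whose gap is called at B3LYP-D3(BJ)/def2-SVP, the order is kept at ωB97M-V/def2-TZVP by 306, turned round by 4 and too close to call for 28; the count holds this pair too.

When a further pair of the class is taken up, the gap at ωB97M-V/def2-TZVP is usually found within 1.5 kcal/mol of the gap at B3LYP-D3(BJ)/def2-SVP; a single barrier is another matter: its median move, 4.7 kcal/mol, is at least twice the gap's, 0.7 kcal/mol; the 1.5 kcal/mol comes from the spread of the gaps' moves and holds nothing of the error of either level.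

This pair's own move of the gap, 0.6 kcal/mol, lies within the 1.5 kcal/mol of eight in ten; and the order stands: the lower barrier is the fluoro member's at B3LYP-D3(BJ)/def2-SVP and at ωB97M-V/def2-TZVP.

How often such an estimate holds was counted on some computed cases of the class; for further cases it may hold less often.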